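A: Start from the drawn reactant, `CC(O)C(C)[NH:5][C:9](=[CH2:4])[NH2:6]`. C9 carries three things: the terminal methylene C4 through a double bond, the amino nitrogen N6, and the secondary nitrogen N5. N5 in turn holds one hydrogen and the carbon chain with a methyl branch and a hydroxyl group next door.

B: And the product?

A: `CC(O)C(C)[NH:5][CH2:4][C-:9]=[NH2+:6]`. N5 now sits on C4. So N5-C4 forms and N5-C9 breaks. The chain on N5 is untouched, and so is the hydroxyl group.

B: That leaves C9 with two neighbours only, C4 and N6, and the drawing gives it a negative formal charge, with the positive one on N6. What happens to the double bond?

A: As drawn, C9-C4 drops to a single bond, and C9-N6 rises to a double bond.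

B: So the nitrogen shifts from one carbon to its neighbour. What does the saddle point look like?

A: N5, C9 and C4 form a three-membered ring there. N6 stays outside the ring, and the bond from C9 to N6 is the changing bond that lies outside it.

B: Where were the geometries found?

A: At B3LYP-D3(BJ)/def2-SVP, for the saddle point and the minima on both sides. The other levels are single points on those geometries.

B: Then state the convention ahead of any energy.

A: Here it is: unless something else is named, an energy here is an electronic energy at B3LYP-D3(BJ)/def2-SVP in the gas phase, and a barrier is counted from the minimum at the reactant end of the path.

B: How high is the barrier, and how does the number differ from level to level?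

A: In the calculation, on the geometries optimised at B3LYP-D3(BJ)/def2-SVP, the saddle point's and those of the minima on both sides, the barrier in electronic energy above the minimum at the reactant end of the path in the gas phase comes to 88.4 kcal/mol at B3LYP-D3(BJ)/def2-SVP, 88.8 kcal/mol at B3LYP/def2-SVP, 90.3 kcal/mol at M06-2X/def2-TZVP and 90.4 kcal/mol at ωB97M-V/def2-TZVP.

B: Take the dispersion term by itself. What does it do here?

A: The answer of the calculation is that at B3LYP-D3(BJ)/def2-SVP, in electronic energy, the D3(BJ) dispersion term moves the barrier, counted from the minimum at the reactant end of the path, by 0.4 kcal/mol, which counts as about the same.

B: Next in line is the level with the triple-zeta basis set and another functional name. Which way is the shift?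

A: For this saddle point, set against B3LYP-D3(BJ)/def2-SVP, M06-2X/def2-TZVP//B3LYP-D3(BJ)/def2-SVP raises the barrier, counted from the minimum at the reactant end of the path, by 1.8 kcal/mol, both in electronic energy in the gas phase.

B: And the remaining level?

A: There, set against B3LYP-D3(BJ)/def2-SVP, ωB97M-V/def2-TZVP//B3LYP-D3(BJ)/def2-SVP raises the barrier, counted from the minimum at the reactant end of the path, by 1.9 kcal/mol, both in electronic energy in the gas phase.

B: What of the product end of the path, with its separated formal charges?

A: The geometry's own level yields a reaction energy of 42.1 kcal/mol in electronic energy between the minima at the two ends of the path at B3LYP-D3(BJ)/def2-SVP in the gas phase.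

B: And at the last level of the list?

A: The single points there yield a reaction energy of 39.7 kcal/mol in electronic energy between the minima at the two ends of the path at ωB97M-V/def2-TZVP//B3LYP-D3(BJ)/def2-SVP in the gas phase.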